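I start with the groups on the reacting atoms in `CC(C)O[C:4]1=[CH:2][C:1](=O)[C@@H:5]1C>>CC(C)O/[C:4]([CH:2]=[C:1]=O)=[CH:5]\C`. The carbonyl oxygen sits on C1. The methyl group and one hydrogen sit on C5. The isopropoxy group sits on C4, next to C5. C2 carries one hydrogen. The reactant holds a four-membered carbon ring. Now I read the bonds. C1-C5 breaks. C4-C5 rises to a double bond. C1-C2 rises to a double bond. C2-C4 drops to a single bond. I commit to that reading and move on.

The step drawn here, read from left to right, is an electrocyclic ring opening of a cyclobutenone to a vinylketene.

Next I retell the forecast. The forecaster reasoned that the methyl group on C5 would weaken the breaking bond slightly. The forecaster reasoned that the isopropoxy group on C4 would donate into the ketene system and stabilise the saddle point and the open product. It expected both groups to bring the barrier down from that of the unsubstituted parent. The forecaster argued that the gain from opening the ring would be largely cancelled by the instability of the ketene and the lost carbon-carbon sigma bond. It expected a nearly thermoneutral reaction with the open product above the reactant.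

Now I need an energy, and a convention for it. Unless something else is named, an energy here is an electronic energy at ωB97M-V/def2-TZVP on geometries from B3LYP-D3(BJ)/def2-SVP in the gas phase, and a barrier is counted from the reactant at its lowest located minimum. I begin with the bare climb, a barrier in electronic energy above the reactant at its lowest located minimum at ωB97M-V/def2-TZVP//B3LYP-D3(BJ)/def2-SVP in the gas phase that comes to 27.1 kcal/mol. The blind forecast of 26.0 kcal/mol for the barrier in electronic energy above the reactant at its lowest located minimum at ωB97M-V/def2-TZVP//B3LYP-D3(BJ)/def2-SVP in the gas phase lies 1.1 kcal/mol under the calculated value and counts as a hit.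

That is one barrier of several, so I go through the kinds of energy in turn. Next I write down a barrier in electronic energy with zero-point energy above the reactant at its lowest located minimum at ωB97M-V/def2-TZVP//B3LYP-D3(BJ)/def2-SVP in the gas phase that comes to 25.2 kcal/mol. The enthalpy of activation is the heat content of the saddle point minus that of the reactant, each with its zero-point and thermal energy. For that kind I get a barrier in enthalpy above the reactant at its lowest located minimum at ωB97M-V/def2-TZVP//B3LYP-D3(BJ)/def2-SVP in the gas phase that comes to 25.4 kcal/mol. Then comes a barrier in free energy (harmonic, 1 atm) above the reactant at its lowest located minimum at ωB97M-V/def2-TZVP//B3LYP-D3(BJ)/def2-SVP in the gas phase that comes to 25.0 kcal/mol. I turn to the low modes and find a barrier in free energy (low modes after Grimme, 1 atm) above the reactant at its lowest located minimum at ωB97M-V/def2-TZVP//B3LYP-D3(BJ)/def2-SVP in the gas phase that comes to 25.0 kcal/mol. I change the standard state and find a barrier in free energy (harmonic, 1 M) above the reactant at its lowest located minimum at ωB97M-V/def2-TZVP//B3LYP-D3(BJ)/def2-SVP in the gas phase that comes to 25.0 kcal/mol. With both changes I arrive at a barrier in free energy (low modes after Grimme, 1 M) above the reactant at its lowest located minimum at ωB97M-V/def2-TZVP//B3LYP-D3(BJ)/def2-SVP in the gas phase that comes to 25.0 kcal/mol.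

Now I keep the geometries and change the method. Keeping the structures of the saddle point and of the minima on both sides as B3LYP-D3(BJ)/def2-SVP gave them, the barrier in electronic energy above the reactant at its lowest located minimum in the gas phase is 23.4 kcal/mol at B3LYP-D3(BJ)/def2-SVP, 23.7 kcal/mol at B3LYP-D3(BJ)/6-31G(d), 26.5 kcal/mol at PBE0-D3(BJ)/def2-SVP, 27.7 kcal/mol at ωB97X-D/def2-TZVP and 27.1 kcal/mol at ωB97M-V/def2-TZVP. I take the shifts one at a time. Going from B3LYP-D3(BJ)/def2-SVP to B3LYP-D3(BJ)/6-31G(d)//B3LYP-D3(BJ)/def2-SVP, in electronic energy in the gas phase, moves the barrier, counted from the reactant at its lowest located minimum, by 0.3 kcal/mol, which counts as about the same. Going from B3LYP-D3(BJ)/def2-SVP to PBE0-D3(BJ)/def2-SVP//B3LYP-D3(BJ)/def2-SVP, in electronic energy in the gas phase, raises the barrier, counted from the reactant at its lowest located minimum, by 3.1 kcal/mol. Going from B3LYP-D3(BJ)/def2-SVP to ωB97X-D/def2-TZVP//B3LYP-D3(BJ)/def2-SVP, in electronic energy in the gas phase, raises the barrier, counted from the reactant at its lowest located minimum, by 4.3 kcal/mol.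

Last, I ask where the step leads. I find a reaction energy in electronic energy between the minima at the two ends of the path at ωB97M-V/def2-TZVP//B3LYP-D3(BJ)/def2-SVP in the gas phase that comes to 7.3 kcal/mol. I note a reaction energy in electronic energy between the minima at the two ends of the path at B3LYP-D3(BJ)/def2-SVP in the gas phase that comes to 5.2 kcal/mol. I also have a reaction energy in electronic energy between the separate, relaxed molecules of the two sides at ωB97M-V/def2-TZVP//B3LYP-D3(BJ)/def2-SVP in the gas phase that comes to 7.1 kcal/mol. The blind forecast of 3.0 kcal/mol for the reaction energy in electronic energy between the separate, relaxed molecules of the two sides at ωB97M-V/def2-TZVP//B3LYP-D3(BJ)/def2-SVP in the gas phase lies 4.1 kcal/mol under the calculated value.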